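What can I read off this step from its structures, atom by atom?

Begin with the drawing, `CC(C)(c1ccc(Cl)cc1)[C:8]#[CH:9].Cl[B:1](Cl)[Cl:7]>>CC(C)(c1ccc(Cl)cc1)/[C:8](=[CH:9]/[B:1](Cl)Cl)[Cl:7]`, and with what sits at its reacting atoms. On the reactant side, C8 and C9 are the two ends of a carbon-carbon triple bond: C9 is the terminal end and carries one hydrogen, and C8 carries a quaternary carbon with two methyl groups and a para-chlorophenyl ring.

The step drawn here, read from left to right, is a haloboration of an alkyne, boron and the halogen adding to one side over four centres.

The second reactant is boron trichloride: B1 carries three chlorine atoms, and the one labelled Cl7 is the one that changes partners. The product side holds a single molecule, an alkenyl dichloroborane that contains every atom of both reactants. Two new bonds stand there. C9-B1 forms, joining the terminal carbon to boron, and C8-Cl7 forms, placing the chlorine on the carbon that bears the quaternary centre. One bond is gone: B1-Cl7 breaks, which leaves B1 with two chlorine atoms and the new neighbour C9. Between the two carbons, C9-C8 is a triple bond on the reactant side and a double bond on the product side. That double bond has a drawn geometry: Cl7 and B1 stand cis across it, and the quaternary carbon stands trans to B1.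

The class is one in which two molecules become one; a reaction energy here is the product side's energy less the reactant side's, taken between the separate, relaxed molecules of the two sides; the geometries, the harmonic frequencies and the energies all come from one level, B3LYP-D3(BJ)/def2-SVP in the gas phase. This step's reaction energy is -24.1 kcal/mol in electronic energy and -21.2 kcal/mol with zero-point energy: a correction of +2.9 kcal/mol. Zero-point energy is what vibrations hold even at absolute zero, and the correction is its change from the reactant side to the product side; where two molecules join, part of their translation and rotation turns into new vibrations, which add to the product side's zero-point energy. For the 30,156 computed steps of whatever class in which two molecules become one, the largest with 28 non-hydrogen atoms, +4.5 kcal/mol is the median correction, and from +3.4 kcal/mol to +5.6 kcal/mol lie four in five; a step of an unknown class can go by the rule by the count of molecules: add 4.5 kcal/mol to its electronic reaction energy, with a margin of 1.1 kcal/mol. That margin comes from the classes counted, most of them cycloadditions, and holds less often outside them. For the 87 steps counted in this class alone the correction has a median of +2.7 kcal/mol and spans +2.4 kcal/mol to +3.0 kcal/mol in four cases of five; this step lies inside that range. With the class known, add 2.7 kcal/mol to a further step's electronic reaction energy to get the one with zero-point energy, with a margin of 0.3 kcal/mol (how far that range reaches from its median: at least four in five of the counted steps stay within that margin); the two margins come from how far the corrections scatter; the error of the level itself is in neither. On this step, by the count of molecules alone, -24.1 kcal/mol plus 4.5 kcal/mol gives -19.6 kcal/mol, which lies 1.6 kcal/mol from the computed -21.2 kcal/mol: outside the count's margin of 1.1 kcal/mol. The class's rule, worked likewise: -24.1 kcal/mol plus 2.7 kcal/mol gives -21.4 kcal/mol, and that lies 0.2 kcal/mol from the computed -21.2 kcal/mol, inside the class's margin of 0.3 kcal/mol; of the two the class's rule lands nearer.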